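`CN(C=O)[C:5](C)=[O:3].[CH4:8]`

Three bonds have to be made or broken here, and you can name them by their labels: C5-C8, O3-H8 and C8-H8. Here is the reaction as drawn: `CN(C=O)[C:5](C)=[O:3].[CH4:8]>>CN(C=O)[C:5](C)([OH:3])[CH3:8]`. Steps of two public data sets, computed anew, with the same pattern of forming, breaking and order-changing bonds between the same elements make up its class.

What are you looking at? The left side holds two molecules. One is methane: carbon C8 bears four hydrogens, and H8 is the one that moves. The other has a nitrogen atom carrying three groups: a methyl group, a formyl group and an acetyl group. In the acetyl group, C5 is the carbonyl carbon. It bears a methyl group and the nitrogen, and it is joined to O3 by a double bond.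

Which part of this molecule reacts? The acetyl group does, at C5 and O3. The formyl group and the methyl group on nitrogen stand the same on both sides of the arrow. Nothing else joins in: the reaction as drawn holds these two molecules alone, with no catalyst, acid or base.

What happens to methane? C8-H8 breaks. C8 becomes bonded to C5, so C5-C8 forms, and H8 becomes bonded to O3, so O3-H8 forms. C5-O3 drops to a single bond. All of these changes belong to one step. At the saddle point, the reacting atoms C5, O3, H8 and C8 form a ring of four atoms.

What is new in the product? C5 now bears a hydroxyl group and a second methyl group, made of C8 and its three remaining hydrogens, alongside the nitrogen and the original methyl group.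

Barriers from the separated molecules, in electronic energy, in the gas phase, on geometries optimised at B3LYP-D3(BJ)/def2-SVP. Between M06-2X/def2-TZVP and ωB97M-V/def2-TZVP this step's barrier moves by +0.6 kcal/mol: from 80.0 kcal/mol to 80.6 kcal/mol. Of its class 89 steps are computed alike: for them that move has a median of +0.6 kcal/mol, and eight of ten lie between -0.9 kcal/mol and +1.2 kcal/mol: this step lies inside that span. What to allow for on a next step of this class computed alike: 1.5 kcal/mol around the barrier at M06-2X/def2-TZVP with the class's median added, as in eight of ten or more of these steps. On this step itself 80.0 kcal/mol with the median added gives 80.6 kcal/mol, 0.0 kcal/mol from the 80.6 kcal/mol at ωB97M-V/def2-TZVP: within that allowance; taken as it is, the barrier at M06-2X/def2-TZVP misses that at ωB97M-V/def2-TZVP by 0.6 kcal/mol; this step is one of the 89 steps counted.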